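Which bonds change in this step, and what barrier does the calculation give it? In `CC(C)(C)[S:3][O:5][CH2:6][C:7]#[C:4]C1CC1` a tert-butyl group sits on S3, and S3 carries a single bond to O5; O5 is bonded to the methylene carbon C6, C6 is joined to the alkyne carbon C7, and the other alkyne carbon, C4, bears a cyclopropyl ring. The whole reaction as drawn is `CC(C)(C)[S:3][O:5][CH2:6][C:7]#[C:4]C1CC1>>CC(C)(C)[S@:3](=[O:5])[C:4](C1CC1)=[C:7]=[CH2:6]`. As drawn, from left to right, this step is a [2,3]-sigmatropic rearrangement of a propargylic sulfenate to an allenyl sulfoxide. The C6-O5 bond breaks and C4-S3 forms, which links the sulfur to the alkyne carbon that bears the cyclopropyl ring. At the saddle point the reacting atoms S3, O5, C6, C7 and C4 form a ring of five atoms. O5-S3 rises to a double bond, C7-C6 rises to a double bond, and C4-C7 drops to a double bond. In the product `[CH2:6]=[C:7]=[C:4](C1CC1)[S@@:3](=[O:5])C(C)(C)C`, S3 bears O5, the tert-butyl group and C4, and the allene ends in C6 as a terminal methylene.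

Electronic energies in the gas phase, barriers from the reactant at its lowest located minimum; both levels on geometries from B3LYP-D3(BJ)/def2-SVP. Between B3LYP-D3(BJ)/def2-SVP and ωB97M-V/def2-TZVP this step's barrier moves by +1.5 kcal/mol: from 21.1 kcal/mol to 22.6 kcal/mol. In its class, 138 steps computed alike, the same change comes to +1.5 kcal/mol in the median and to between -0.5 kcal/mol and +4.0 kcal/mol in eight of ten: this step lies inside that span. The class moves by +1.5 kcal/mol in the median, by less than its allowance; on a single step the median may help or not; for a next step computed alike, put the ωB97M-V/def2-TZVP barrier at the B3LYP-D3(BJ)/def2-SVP barrier plus the class's median, allowance 2.5 kcal/mol: among the steps counted the allowance covered eight of ten or more. Taken as it is, this step's barrier at B3LYP-D3(BJ)/def2-SVP misses the one at ωB97M-V/def2-TZVP by 1.5 kcal/mol; the sum comes to 22.6 kcal/mol with the median, 0.0 kcal/mol away: within the allowance. This step is itself among the 138 steps counted.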